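The bonds to make and break are read from `N#Cc1ccc([C:2]#[N+:1][N-:4][C:6](c2ccccc2)=[O:3])cc1>>N#Cc1ccc(-[c:2]2[n:1][n:4][c:6](-c3ccccc3)[o:3]2)cc1`: C2-O3 forms, as the one new bond of the drawing, and no bond is drawn as breaking. The starting molecule is a single open chain that carries a positive and a negative formal charge and is neutral overall. C2 is joined by a triple bond to N1, and N1 holds the positive charge. N1 is joined by a single bond to N4, and N4 holds the negative charge. N4 in turn bears a benzoyl group: C6 is the carbonyl carbon, O3 is its oxygen, and a plain phenyl ring stands on C6. At the other end of the chain, C2 bears a benzene ring with a cyano group para to the point of attachment. None of the reacting atoms has a hydrogen on it. In the same step, C6-O3 drops to a single bond, N4-C6 rises to a double bond, and C2-N1 goes from triple to double. The formal charges on N1 and N4 are gone from the drawing of the product. That product is a neutral five-membered ring of two carbons, two nitrogens and one oxygen. O3 now has C2 and C6 as its neighbours. 36 reactions that we have computed ourselves make up a card (a summary in numbers, counted over reactions of one class) of this reaction's class: each is, as drawn, a ring closure of an N-acyl nitrile imine to a 1,3,4-oxadiazole; these reactions all start from a nitrile imine with a carbon-bound group on the nitrile carbon and an acyl, methoxycarbonyl, dimethylcarbamoyl or (methylthio)carbonyl group on the end nitrogen. Energies are electronic energies at ωB97M-V/def2-TZVP//B3LYP-D3(BJ)/def2-SVP in the gas phase; a barrier counts from the minimum at the reactant end of the path. The card's barriers: median 5.1 kcal/mol; eight in ten from 4.8 kcal/mol to 5.7 kcal/mol. With each member left out in turn, the median of the others misses its barrier by 0.4 kcal/mol on the mean and comes within two kcal/mol for 100% of them. Made without this reaction, the estimate is 5.1 kcal/mol. This reaction's own calculation finds a barrier of 4.8 kcal/mol. That lies at the lower edge of the span of the card's middle eight tenths, within 0.1 kcal/mol of that end. The estimate is 0.3 kcal/mol too high; this miss is smaller than the card's mean error, 0.4 kcal/mol. At the saddle point, for C2-O3 the card's middle eight tenths run from 2.28 Å to 2.31 Å, the card's estimate is 2.30 Å, the calculated length 2.31 Å.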